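In `CC1([C@@]2(/C(C[C@H]1CC2)=N/CC[N:9]1CCC(C)CC1)C)C.C[CH2:6][Br:4]>>CC1(C)[C@@H]2CC[C@@]1(C)/C(=N/CC[N@+:9]1([CH2:6]C)CC[C@H](C)CC1)C2.[Br-:4]`, two bonds change: N9-C6 forms and C6-Br4 breaks. The change drawn is an SN2 attack on an alkyl halide by a tertiary amine. N9 carries three carbon substituents in the substrate and four in the product, where it bears a positive formal charge; Br4 stands alone there as an anion. C6 is the methylene carbon of the bromoethane, and in the product it is the methylene of an ethyl group on N9. Between the two sides lies one saddle point. How high is it, in which kind of energy, and counted from which zero?

For a first number, gas-phase electronic energy is meant, measured from the separated molecules, unless noted. The origin of energies and coordinates is a neural network potential, OrbMol v2. The calculation gives the step a 17.6 kcal/mol barrier in electronic energy above the separate molecules. The path was followed from a single starting conformer.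

What does a change in the kind of energy do to that number? The treatment of low modes after Grimme gives each vibration an entropy between that of a harmonic oscillator and that of a free rotor, the softer the vibration the closer to the rotor, and it keeps zero-point energy and enthalpy harmonic. The saddle point of this step then carries a 32.1 kcal/mol barrier in free energy (298 K and 1 atm, Grimme's treatment of low modes) above the isolated molecules. Beside the first number, on the scale of free energy, the barrier from the isolated molecules lies 14.5 kcal/mol higher than in electronic energy.

Which zero is meant when a barrier is quoted for two partners? The substrate and the bromoethane offer two zeros: the separated molecules, used so far, and the minimum that the two form with each other.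

The same saddle point also stands at a 23.2 kcal/mol barrier in electronic energy above the complex of both partners. The electronic barrier is 5.6 kcal/mol higher from the partners' complex than from the isolated molecules. The free-energy figure beside it is a 25.1 kcal/mol barrier in free energy above the partners' complex. The potential approximates ωB97M-V in def2-TZVPD.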